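Start at the far end of `O=C(Nc1ccc(F)cc1)c1ccc(S[CH2:4][CH:7]2[CH2:3][CH2:1][O:6][CH2:2][CH2:5]2)nc1`. A benzene ring with a fluorine at its para carbon is attached to an amide nitrogen, and the amide carbonyl carbon is bonded to a pyridine ring. Walk across the pyridine to the carbon beside its ring nitrogen: that carbon holds a sulfur, the sulfur holds the methylene C4, and C4 is bonded to C7. Here the aromatic part of the walk is over and the saturated ring begins, running C3-C1-O6-C2-C5-C7, with the C7-C3 bond closing it. O6 sits across the ring from C7, flanked by C1 and C2, and C7 is the only ring atom with a substituent. What happens here is a tetrahydropyran ring passing out of its chair. Everything from C4 outward, the sulfur link and both aromatic rings included, rides along on C7, and the bonds stay as drawn, which leaves shape as the whole story. Both geometries and energies stem from a neural network potential, OrbMol v2. The drawing leaves a few things open, and those are my questions for these notes. Which way does C4 point from C7 at the start? Where does the ring land when it leaves its chair? What happens to the puckering along the way? And what does the trip cost in energy, out and back? C4 on C7 is equatorial in the starting chair. The two minima are a chair and a twist-boat. At the top of the barrier the ring's puckering amplitude comes to 0.58 Å; it is 0.56 Å in the chair and 0.78 Å in the twist-boat. Now the energy side. Gas-phase electronic energy is meant, measured from the first minimum. The ring pays for a climb of 10.4 kcal/mol to the saddle point. The barrier belongs to a single initial conformer. The end lies 5.4 kcal/mol above the start. The potential imitates ωB97M-V/def2-TZVPD. The twist-boat sits behind a barrier of 5.0 kcal/mol for the way back. Other ways out of this chair, and the other chair, were not computed.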